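Study note on one step: `C/[N+:3]([CH2-:4])=[CH:2]/C.COC[CH:6]=[CH2:5]>>COC[C@H:6]1[CH2:4][N:3](C)[C@@H:2](C)[CH2:5]1`.

The forecaster reasoned that neither carbon end of the left-hand species carried a stabilizing electron-withdrawing group, so it should be high-lying and very reactive. It reasoned that this species should react readily even with an alkene bearing only a methoxymethyl group.

The step drawn here, read from left to right, is a 1,3-dipolar cycloaddition of an azomethine ylide to an alkene.

Partner A is `[CH2-:4]/[N+:3](C)=[CH:2]\C`, which bears C2, N3 and C4, and partner B is `[CH2:5]=[CH:6]COC`, which bears C5 and C6.

Reading the drawing before going on: N3 carries a methyl group and the formal positive charge, C2 carries a methyl group, and C4 is a bare methylene end with the formal negative charge. In the alkene, C5 is the terminal methylene end of the double bond and C6 carries the methoxymethyl group. Two bonds form, C2-C5 and C4-C6, and the drawn product has a five-membered ring made of N3, C4, C6, C5 and C2. C5-C6 drops to a single bond, and C2-N3 drops to a single bond.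

Back to the forecast. The forecaster reasoned that the main interaction would run from the filled orbital of partner A into the empty orbital of partner B, and that this empty orbital would sit mostly on C5. It reasoned that the donor character of partner A would be larger at C2, which is probably mistaken, since the methyl group there should make the unsubstituted C4 the stronger donor. On the forecaster's premise, C2-C5 should then be the more advanced bond, with C4-C6 lagging somewhat. Both forming bonds should still be long at the transition state, with C2-C5 the shorter of the two. The forecaster expected the geometry to stand closer to the separated partners than to the product, which would make the transition state early. It judged that the barrier above the complex of the two partners should reflect the reactivity of the ylide.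

Now the calculated saddle point. The path runs in one stage, and the optimised structure has a single imaginary frequency of 275i cm-1.

Start with the bond from the methyl-bearing end of the ylide: the saddle point has a C2-C5 distance of 2.49 Å at the transition state. The forecast of 2.20 Å for C2-C5 is 0.29 Å shorter than the calculated value.

Next, the bond to the carbon with the ether arm, where the calculation has a C4-C6 distance of 2.49 Å. On this distance, the forecast of 2.38 Å for C4-C6 is 0.11 Å shorter than the calculated value and counts as a hit.

For scale, the ring closes with a C2-C5 distance of 1.56 Å at the product end of the path and a C4-C6 distance of 1.56 Å.

A note on terms before going further: by bond order is meant the Wiberg bond order in the IAO basis, by charge the IAO charge, at B3LYP-D3(BJ)/def2-SVP. Back at the saddle point, the new bonds carry a bond order of 0.25 for C2-C5 at the transition state and a bond order of 0.24 for C4-C6. The two forming bonds have made 23% of their change in bond order on average. Where this puts the saddle point on the path: the blind forecast that the transition state would be early holds: this is an early transition state.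

Between the two new bonds, at the transition state, C2-C5 and C4-C6 are about equally far along. The calculation adds a synchronicity of 0.99 at the transition state, and along the path C2-C5 and C4-C6 change together. The bonds already present in the partners stand at a bond order of 1.32 for C2-N3 at the transition state, a bond order of 1.31 for C4-N3 and a bond order of 1.68 for C5-C6.

As for charge passing between the molecules, partner A has given up 0.14 e of charge at the transition state, and partner B has taken up 0.14 e of charge at the transition state.

Now the energies, with the convention written down once: here the level is ωB97M-V/def2-TZVP//B3LYP-D3(BJ)/def2-SVP in the gas phase, energies are told in enthalpy and a barrier is measured from the complex of the two partners, save where something else is named. Getting partner A into its saddle-point shape takes an electronic distortion energy of partner A of 7.0 kcal/mol at B3LYP-D3(BJ)/def2-SVP in the gas phase. Partner B needs an electronic distortion energy of partner B of 5.5 kcal/mol at B3LYP-D3(BJ)/def2-SVP in the gas phase. Against these stands an electronic interaction energy of -16.8 kcal/mol between the two distorted partners at the transition state at B3LYP-D3(BJ)/def2-SVP in the gas phase. For the whole step, the calculation has a reaction energy that comes to -61.2 kcal/mol between the minima at the two ends of the path, in enthalpy at ωB97M-V/def2-TZVP//B3LYP-D3(BJ)/def2-SVP in the gas phase.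

For the climb itself, the calculation gives a 4.8 kcal/mol barrier above the complex of the two partners, in enthalpy at ωB97M-V/def2-TZVP//B3LYP-D3(BJ)/def2-SVP in the gas phase. The blind forecast of 13.0 kcal/mol for the barrier in enthalpy above the complex of the two partners at ωB97M-V/def2-TZVP//B3LYP-D3(BJ)/def2-SVP in the gas phase lies 8.2 kcal/mol over the calculated value.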